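`COc1cccc([N+:7]([CH-:1][CH:6]=[CH2:9])=[CH2:2])c1`

What happens to the bonds C2-C9, C1-C6, N7-C2 and C6-C9 in `COc1cccc([N+:7]([CH-:1][CH:6]=[CH2:9])=[CH2:2])c1>>COc1cccc([N:7]2[CH:1]=[CH:6][CH2:9][CH2:2]2)c1`, and what barrier does this step have? The step drawn here, read from left to right, is a 1,5-electrocyclisation of a C-vinyl azomethine ylide. C2-C9 is the one bond that has to be made, and no bond has to be broken outright: the other three changes are changes of order. C1-C6 rises to a double bond. N7-C2 drops to a single bond. C6-C9 drops to a single bond. The reactant is an open-chain molecule built around N7, which carries a formal positive charge and three substituents: an aryl ring, C2 and C1. C2 is a methylene end, joined to N7 by a double bond. C1 carries the formal negative charge and one hydrogen, and it links N7 to the vinyl group. In that vinyl group, C6 bears one hydrogen and is double-bonded to C9, a terminal methylene carbon. The two carbons that meet, C2 and C9, are thus both methylene ends, and hydrogen is the one substituent on C1, C2, C6 and C9 beyond the atoms of the chain. The aryl ring on N7 is a benzene ring with a methoxy group meta to N7, and it is drawn unchanged on both sides. The product is neutral, with no formal charges. New in it is a five-membered ring of N7, C1, C6, C9 and C2, a dihydropyrrole closed by C2-C9, with the aryl ring on N7. C1 and C6 now each bear one hydrogen at the ring's double bond, while C9 and C2 each bear two. The geometries come from B3LYP-D3(BJ)/def2-SVP; the barriers, electronic energies in the gas phase, count from the reactant at its lowest located minimum. At M06-2X/def2-TZVP this step's barrier is 9.2 kcal/mol, at ωB97M-V/def2-TZVP 7.7 kcal/mol: a move by -1.5 kcal/mol. The class's own record, 93 steps computed alike: a median move of -1.6 kcal/mol, eight of ten from -2.4 kcal/mol to -1.4 kcal/mol: this step lies inside that span. For a next step of this class computed alike: add the class's median to the barrier at M06-2X/def2-TZVP and allow for 0.8 kcal/mol: in eight of ten or more of these steps the sum lay that near the barrier at ωB97M-V/def2-TZVP. This step's own sum, 7.6 kcal/mol, misses its barrier at ωB97M-V/def2-TZVP by 0.1 kcal/mol: within the allowance; with nothing added the two barriers lie 1.5 kcal/mol apart; this step is one of the 93 steps counted.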